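How much of the new bonding is in place at the top of this step, and what does the climb cost?

The step as drawn: `O=C(C(F)(F)F)[C:2]#[N+:3][S-:4].CN(C)C(=O)[C:5]#[N:1]>>CN(C)C(=O)[c:5]1[s:4][n:3][c:2](C(=O)C(F)(F)F)[n:1]1`.

The step drawn here, read from left to right, is a 1,3-dipolar cycloaddition of a nitrile sulfide to a nitrile.

Partner A is `O=C([C:2]#[N+:3][S-:4])C(F)(F)F`, which bears C2, N3 and S4, and partner B is `CN(C)C(=O)[C:5]#[N:1]`, which bears N1 and C5.

Reading the drawing: C2 carries the trifluoroacetyl group and is triple-bonded to N3, which holds the formal positive charge. S4 sits on N3 and holds the formal negative charge. In partner B, C5 carries the dimethylamide group and is triple-bonded to N1. Two bonds form, C2-N1 and S4-C5, and none breaks. The product contains a five-membered ring. In that ring, N1 stands between C2 and C5, and S4 links C5 to N3. C2-N3 and N1-C5 both stay in the ring, so what becomes of those two triple bonds? Open questions: how long are the forming bonds at the saddle point, how much bond order have they picked up, and which way does charge move between the partners?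

Geometry comes next. The optimised saddle point has lengths of 2.26 Å for C2-N1 and 2.51 Å for S4-C5 at the transition state. For scale, the finished ring has C2-N1 measuring 1.37 Å at the product end of the path and S4-C5 measuring 1.75 Å.

Bond orders are Wiberg bond orders in the IAO basis and charges are IAO charges, at B3LYP-D3(BJ)/def2-SVP. The saddle point carries a bond order of 0.21 for C2-N1 at the transition state and a bond order of 0.26 for S4-C5. Beside them stand the two old triple bonds, with a bond order of 2.16 for C2-N3 and a bond order of 2.61 for N1-C5. The two forming bonds have made 19% of their change in bond order on average, and this is an early transition state. Is there a stop on the way? The path has a single stage.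

Which partner gives electrons? Partner A has given up 0.11 e of charge at the transition state, and partner B has taken up 0.11 e of charge at the transition state. On the orbital side, the gap from the HOMO of partner B to the LUMO of partner A at B3LYP-D3(BJ)/def2-SVP, 3.9 eV, is smaller than the gap from the HOMO of partner A to the LUMO of partner B at B3LYP-D3(BJ)/def2-SVP, 5.7 eV. And on S4 itself? The calculation has a charge of 0.02 e on S4 at the reactant end of the path and a charge of 0.18 e on S4 at the transition state.

Now the height. Unless something else is named, an energy here is an enthalpy at ωB97M-V/def2-TZVP on geometries from B3LYP-D3(BJ)/def2-SVP in the gas phase, and a barrier is counted from the separated molecules. The calculation gives a barrier in enthalpy above the separated molecules at ωB97M-V/def2-TZVP//B3LYP-D3(BJ)/def2-SVP in the gas phase that comes to 6.3 kcal/mol.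

What does bending each partner into shape cost, and what comes back from their contact? The 12.7 kcal/mol of electronic energy to distort partner A, the 7.2 kcal/mol of electronic energy to distort partner B and the electronic interaction energy of -16.7 kcal/mol between them add up to the barrier of 3.2 kcal/mol in electronic energy above the separated molecules at B3LYP-D3(BJ)/def2-SVP in the gas phase.

Where does the step end? The path closes with a reaction energy in enthalpy between the separate, relaxed molecules of the two sides at ωB97M-V/def2-TZVP//B3LYP-D3(BJ)/def2-SVP in the gas phase that comes to -62.7 kcal/mol.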